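Two bonds have to form in `C[C:4](=[CH2:9])[C:5](F)=[CH2:8].CN(C)C(=O)C[CH:2]=[O:3]>>CN(C)C(=O)C[C@@H:2]1[CH2:9][C:4](C)=[C:5](F)[CH2:8][O:3]1`: C9-C2 and C8-O3. None has to break. I read the rest off the drawing. C2-O3 drops to a single bond. C9-C4 drops to a single bond. C5-C8 drops to a single bond. C4-C5 rises to a double bond. Now the substituents. The methyl group stands on C4 and the fluorine on C5. C2 carries a methylene that leads on to the dimethylamide group. So C9 ends up bonded to C2, C8 ends up bonded to O3, and the product has a ring of six atoms: O3, C2, C9, C4, C5 and C8. The step drawn here, read from left to right, is a hetero-Diels-Alder reaction of a diene with a heterodienophile.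

I move to the saddle point between these two sides. There the reacting atoms form a ring of six atoms, and the shape is endo. The saddle point and the minima on both sides were optimised at B3LYP-D3(BJ)/def2-SVP in the gas phase. Every other level is a single point on those geometries. How high is this saddle point? What does each other level do to that number? Where does the product side lie at each level? Energies are given in electronic energy at B3LYP-D3(BJ)/def2-SVP in the gas phase and a barrier is counted from the separated molecules, unless something else is named.

I take the shifts before the barriers, one at a time. Set against B3LYP-D3(BJ)/def2-SVP, M06-2X/6-31G(d)//B3LYP-D3(BJ)/def2-SVP raises the barrier, counted from the separated molecules, by 3.2 kcal/mol; both barriers are in electronic energy in the gas phase. I go on to the next shift. Set against B3LYP-D3(BJ)/def2-SVP, M06-2X/def2-TZVP//B3LYP-D3(BJ)/def2-SVP raises the barrier, counted from the separated molecules, by 6.9 kcal/mol; both barriers are in electronic energy in the gas phase. One shift remains. Set against B3LYP-D3(BJ)/def2-SVP, ωB97X-D/6-311+G(d,p)//B3LYP-D3(BJ)/def2-SVP raises the barrier, counted from the separated molecules, by 4.7 kcal/mol; both barriers are in electronic energy in the gas phase.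

With the shifts written down, I turn to the barriers themselves, in the same order. My starting point is a 20.5 kcal/mol barrier at B3LYP-D3(BJ)/def2-SVP in the gas phase, in electronic energy, above the separated molecules. Then I note a 23.7 kcal/mol barrier at M06-2X/6-31G(d)//B3LYP-D3(BJ)/def2-SVP in the gas phase, in electronic energy, above the separated molecules. Next comes a 27.4 kcal/mol barrier at M06-2X/def2-TZVP//B3LYP-D3(BJ)/def2-SVP in the gas phase, in electronic energy, above the separated molecules. I close this round with a 25.2 kcal/mol barrier at ωB97X-D/6-311+G(d,p)//B3LYP-D3(BJ)/def2-SVP in the gas phase, in electronic energy, above the separated molecules.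

Now the two ends of the path. I set the product against the two reactants and keep the order of levels. I begin with a reaction energy of -27.8 kcal/mol at B3LYP-D3(BJ)/def2-SVP in the gas phase, in electronic energy, between the separate, relaxed molecules of the two sides. Then I note a reaction energy of -33.8 kcal/mol at M06-2X/6-31G(d)//B3LYP-D3(BJ)/def2-SVP in the gas phase, in electronic energy, between the separate, relaxed molecules of the two sides. Next comes a reaction energy of -28.3 kcal/mol at M06-2X/def2-TZVP//B3LYP-D3(BJ)/def2-SVP in the gas phase, in electronic energy, between the separate, relaxed molecules of the two sides. I finish with a reaction energy of -27.7 kcal/mol at ωB97X-D/6-311+G(d,p)//B3LYP-D3(BJ)/def2-SVP in the gas phase, in electronic energy, between the separate, relaxed molecules of the two sides.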